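In the step as drawn, `O=C(c1ccc([C:9]2=[CH:5][C:3](=[O:4])[C:8](=[O:1])[O:10]2)cc1)C(F)(F)F>>O=C(c1ccc([C:9]([CH:5]=[C:3]=[O:4])=[O:10])cc1)C(F)(F)F.[C-:8]#[O+:1]`, a phenyl ring sits on C9, one hydrogen sits on C5, and the ring oxygen O10 links C9 to the carbonyl carbon C8. The step drawn here, read from left to right, is a loss of carbon monoxide from a furan-2,3-dione to an alpha-oxoketene. The reactant `[O:4]=[C:3]1[CH:5]=[C:9](c2ccc(C(=O)C(F)(F)F)cc2)[O:10][C:8]1=[O:1]` is a single molecule with a five-membered ring of four carbons and one oxygen. C8 is the ester carbonyl carbon of that ring, with O1 as its carbonyl oxygen. C3, next to it, is a ketone carbon bearing O4. The ring's carbon-carbon double bond joins C5 and C9. Para to C9 on the phenyl ring stands a trifluoroacetyl group. Two bonds break: O10-C8 and C8-C3. Both belong to C8, so the right side has C8 and O1 as a molecule of their own, carbon monoxide, `[C-:8]#[O+:1]`, drawn with a negative formal charge on C8 and a positive one on O1. There C8-O1 rises to a triple bond. The other product, `[O:4]=[C:3]=[CH:5][C:9](=[O:10])c1ccc(C(=O)C(F)(F)F)cc1`, is an open chain with the phenyl ring on C9. O10-C9 rises to a double bond, making C9 a ketone carbon with O10 as its oxygen. C5-C9 drops to a single bond. C3-C5 rises to a double bond, and C3 is now the ketene carbon, double-bonded to both C5 and O4. No bond forms between two atoms that were unbonded on the left: each new multiple bond joins atoms already joined in the reactant.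

The geometries, the harmonic frequencies and the energies all come from one level, B3LYP-D3(BJ)/def2-SVP in the gas phase; throughout this class one molecule becomes two; the two reaction energies told here are taken between the separate, relaxed molecules of the two sides, as the product side's energy less the reactant side's; 298.15 K, every species an ideal gas at 1 atm. This step's reaction energy: 21.5 kcal/mol in electronic energy, 5.4 kcal/mol in free energy; the correction is -16.1 kcal/mol. -13.4 kcal/mol is the entropy term by itself: splitting one molecule into two trades vibration for translation and rotation; the rest of the correction, -2.7 kcal/mol, is zero-point energy and thermal enthalpy. Taking every class together, over 8,144 computed steps in which one molecule becomes two, none larger than 24 non-hydrogen atoms, the median correction is -15.1 kcal/mol, four in five from -17.1 kcal/mol to -13.3 kcal/mol; so a step of no known class is estimated by its electronic reaction energy less 15.1 kcal/mol, with 2.0 kcal/mol as the margin. The margin is too narrow for some kinds of splitting, though, which take off about 18 kcal/mol. Among 350 counted steps of this class the median correction is -15.7 kcal/mol; -16.2 kcal/mol to -14.9 kcal/mol holds four in five; this step lies inside that range. The class's rule gives a further step's reaction energy in free energy as its electronic reaction energy less 15.7 kcal/mol, give or take 0.8 kcal/mol (how far that range reaches from its median); it is the correction's spread that the margin measures: how accurate the reaction energy is at this level is another matter. For this step the count of molecules alone leads to 6.4 kcal/mol, the calculation to 5.4 kcal/mol: a gap of 1.0 kcal/mol, inside the count's margin of 2.0 kcal/mol. The class's rule on this step: 21.5 kcal/mol less 15.7 kcal/mol gives 5.8 kcal/mol, 0.4 kcal/mol from the computed 5.4 kcal/mol, inside the class's margin of 0.8 kcal/mol; of the two the class's rule lands nearer. On the same geometries the more reliable ωB97M-V/def2-TZVP gives this step an electronic reaction energy of +13.4 kcal/mol. In free energy that makes -2.7 kcal/mol, which is downhill, not uphill.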